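`CO[C@:8]1(C(C)(C)C)[CH:1]=[CH:2][C:3]1=O`

Look at C8: it carries a methoxy group and a tert-butyl group, and it is bonded to C3, the carbonyl carbon, and to C1, one end of the ring's carbon-carbon double bond. The ring has four atoms, all of them carbon. Here is the step as drawn: `CO[C@:8]1(C(C)(C)C)[CH:1]=[CH:2][C:3]1=O>>CO/[C:8](C(C)(C)C)=[CH:1]\[CH:2]=[C:3]=O`.

As drawn, from left to right, this step is an electrocyclic ring opening of a cyclobutenone to a vinylketene.

What has to happen? C3-C8 breaks. C2-C1 drops to a single bond, C3-C2 rises to a double bond, and C1-C8 rises to a double bond.

So how high is the barrier? And when you quote it, which kind of energy do you mean, and counted from where? One saddle point can carry several correct numbers, and this case lets you lay them side by side.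

The level is ωB97M-V/def2-TZVP//B3LYP-D3(BJ)/def2-SVP in the gas phase and the energies are given in electronic energy, unless something else is named; a barrier is counted from the reactant at its lowest located minimum. Begin with the bare electronic energy: the calculation finds a 36.4 kcal/mol barrier in electronic energy above the reactant at its lowest located minimum at ωB97M-V/def2-TZVP//B3LYP-D3(BJ)/def2-SVP in the gas phase.

Now walk along the kinds of energy. Take the next one and you have a 34.6 kcal/mol barrier in electronic energy with zero-point energy above the reactant at its lowest located minimum at ωB97M-V/def2-TZVP//B3LYP-D3(BJ)/def2-SVP in the gas phase. Seen as a shift, going from electronic energy to electronic energy with zero-point energy at B3LYP-D3(BJ)/def2-SVP in the gas phase lowers the barrier, counted from the reactant at its lowest located minimum, by 1.8 kcal/mol. One kind further on, you arrive at a 34.6 kcal/mol barrier in enthalpy above the reactant at its lowest located minimum at ωB97M-V/def2-TZVP//B3LYP-D3(BJ)/def2-SVP in the gas phase. As a shift, going from electronic energy to enthalpy at B3LYP-D3(BJ)/def2-SVP in the gas phase lowers the barrier, counted from the reactant at its lowest located minimum, by 1.8 kcal/mol.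

What is the free energy of activation? It is the difference between the transition state and the reactant that enters the rate of a step at a given temperature. For this step you get a 34.2 kcal/mol barrier in free energy (harmonic, 1 atm) above the reactant at its lowest located minimum at ωB97M-V/def2-TZVP//B3LYP-D3(BJ)/def2-SVP in the gas phase.

What happens when the low modes get their own treatment? The answer is a 34.5 kcal/mol barrier in free energy (low modes after Grimme, 1 atm) above the reactant at its lowest located minimum at ωB97M-V/def2-TZVP//B3LYP-D3(BJ)/def2-SVP in the gas phase. The remaining choice is the standard state, and here you have a 34.2 kcal/mol barrier in free energy (harmonic, 1 M) above the reactant at its lowest located minimum at ωB97M-V/def2-TZVP//B3LYP-D3(BJ)/def2-SVP in the gas phase and a 34.5 kcal/mol barrier in free energy (low modes after Grimme, 1 M) above the reactant at its lowest located minimum at ωB97M-V/def2-TZVP//B3LYP-D3(BJ)/def2-SVP in the gas phase.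

From where is all this counted? So far the zero was the reactant at its lowest located minimum. The path has a starting point of its own, and from it you get a 36.4 kcal/mol barrier in electronic energy above the minimum at the reactant end of the path at ωB97M-V/def2-TZVP//B3LYP-D3(BJ)/def2-SVP in the gas phase.

Where does the step lead? The step shows a -2.8 kcal/mol reaction energy in electronic energy between the minima at the two ends of the path at ωB97M-V/def2-TZVP//B3LYP-D3(BJ)/def2-SVP in the gas phase. It also shows a -6.2 kcal/mol reaction energy in electronic energy between the minima at the two ends of the path at B3LYP-D3(BJ)/def2-SVP in the gas phase.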